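`COC(=O)Oc1cc[c:7]([N:6]=[N+:4]=[N-:9])[n:8]c1`

Start with what is drawn, and ask what it commits us to. A six-membered ring holds one ring nitrogen, N8. Next to N8 stands C7, and C7 bears the azide group, a chain of three nitrogens: N6 on the ring carbon, N4 in the middle with a formal plus charge, N9 at the end with a formal minus charge. A methyl carbonate group is attached through oxygen to the ring carbon two bonds away from N8, on neither of the atoms that react. The step as drawn is `COC(=O)Oc1cc[c:7]([N:6]=[N+:4]=[N-:9])[n:8]c1>>COC(=O)Oc1cc[c:7]2[n:6][n:4][n:9][n:8]2c1`. The step drawn here, read from left to right, is an azide-tetrazole ring closure. The new bond N8-N9 forms, and a five-membered ring of C7, N6, N4, N9 and N8 is fused to the six-membered ring.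

The saddle point and the minima on both sides were optimised at B3LYP-D3(BJ)/def2-SVP; every other level here is a single point on those geometries. What has to be known before any barrier is quoted? The level it belongs to. What does each other level do to the barrier of this one saddle point? The level is B3LYP-D3(BJ)/def2-SVP in the gas phase and the energies are given in electronic energy, unless something else is named; a barrier is counted from the reactant at its lowest located minimum.

First comes the level on the same basis set as the geometry's own. Set against B3LYP-D3(BJ)/def2-SVP, B3LYP/def2-SVP//B3LYP-D3(BJ)/def2-SVP moves the barrier, counted from the reactant at its lowest located minimum, by 0.7 kcal/mol, which counts as about the same, both in electronic energy in the gas phase. What of another basis set? Set against B3LYP-D3(BJ)/def2-SVP, B3LYP-D3(BJ)/6-31G(d)//B3LYP-D3(BJ)/def2-SVP lowers the barrier, counted from the reactant at its lowest located minimum, by 2.9 kcal/mol, both in electronic energy in the gas phase. Two further levels carry other names altogether. Set against B3LYP-D3(BJ)/def2-SVP, ωB97M-V/def2-TZVP//B3LYP-D3(BJ)/def2-SVP moves the barrier, counted from the reactant at its lowest located minimum, by 0.9 kcal/mol, which counts as about the same, both in electronic energy in the gas phase. And the last of them? Set against B3LYP-D3(BJ)/def2-SVP, ωB97X-D/6-311+G(d,p)//B3LYP-D3(BJ)/def2-SVP moves the barrier, counted from the reactant at its lowest located minimum, by 0.1 kcal/mol, which counts as about the same, both in electronic energy in the gas phase.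

A shift still leaves open the barrier itself. How high is the saddle point at each level? Taking the levels in the same order, on the geometries optimised at B3LYP-D3(BJ)/def2-SVP, the saddle point's and those of the minima on both sides, the barrier in electronic energy above the reactant at its lowest located minimum in the gas phase comes to 21.4 kcal/mol at B3LYP-D3(BJ)/def2-SVP, 22.1 kcal/mol at B3LYP/def2-SVP, 18.6 kcal/mol at B3LYP-D3(BJ)/6-31G(d), 20.6 kcal/mol at ωB97M-V/def2-TZVP and 21.5 kcal/mol at ωB97X-D/6-311+G(d,p).

Now the other end of the step. On which side of zero does the product lie at each level? The calculation has a reaction energy in electronic energy between the separate, relaxed molecules of the two sides at B3LYP-D3(BJ)/def2-SVP in the gas phase that comes to 2.0 kcal/mol. Beside it stand a reaction energy in electronic energy between the separate, relaxed molecules of the two sides at B3LYP/def2-SVP//B3LYP-D3(BJ)/def2-SVP in the gas phase that comes to 2.7 kcal/mol and a reaction energy in electronic energy between the separate, relaxed molecules of the two sides at B3LYP-D3(BJ)/6-31G(d)//B3LYP-D3(BJ)/def2-SVP in the gas phase that comes to -1.1 kcal/mol. The remaining two are a reaction energy in electronic energy between the separate, relaxed molecules of the two sides at ωB97M-V/def2-TZVP//B3LYP-D3(BJ)/def2-SVP in the gas phase that comes to -3.3 kcal/mol and a reaction energy in electronic energy between the separate, relaxed molecules of the two sides at ωB97X-D/6-311+G(d,p)//B3LYP-D3(BJ)/def2-SVP in the gas phase that comes to -2.1 kcal/mol.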